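The reaction starts at the reactant end of the path from an open chain, and the step as drawn is `C[C:2]#[N+:7][CH-:6][C:5](C(F)(F)F)=[CH2:3]>>C[C:2]1=[N:7][CH:6]=[C:5](C(F)(F)F)[CH2:3]1`. The backbone of the reactant `[CH2:3]=[C:5]([CH-:6][N+:7]#[C:2]C)C(F)(F)F` runs through five atoms: C2, N7, C6, C5 and C3. C2 carries a methyl group and is triple-bonded to N7, which bears the formal positive charge. N7 is singly bonded to C6, a carbon with one hydrogen and the formal negative charge. C6 is singly bonded to C5, which carries the trifluoromethyl group and is double-bonded to C3, a methylene end. The two ends of this backbone are C2 and C3, and they share no bond in the reactant. The product `C[C:2]1=[N:7][CH:6]=[C:5](C(F)(F)F)[CH2:3]1` is neutral, with no formal charge on any atom, and it holds a five-membered ring. On the product side C2 and C3 are joined: C2-C3 is the new bond, and it closes the ring. C5-C3 drops to a single bond, and C6-C5 rises to a double bond. C2-N7 is drawn triple on the left and double on the right. The methyl group stays on C2, and the trifluoromethyl group stays on C5. C3 keeps two hydrogens and C6 keeps one. The step drawn here, read from left to right, is a 1,5-electrocyclisation of a C-vinyl nitrile ylide.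

Throughout, unless something else is named, an energy here is an electronic energy at B3LYP-D3(BJ)/def2-SVP in the gas phase, and a barrier is counted from the minimum at the reactant end of the path. For the changing bonds, the bond orders are of Wiberg's kind, in the IAO basis. The atoms to watch along the path are C2 and C3, the two ends of the backbone, and the distance between them. At 24% of the stretch of the path in which the bonds change the electronic energy at B3LYP-D3(BJ)/def2-SVP in the gas phase is 12.7 kcal/mol above the minimum at the reactant end of the path, with C2-C3 at 2.54 Å (bond order 0.25). Where does the transition state lie on this stretch? The transition state lies at 33% of the stretch of the path in which the bonds change. How far has the bond change come there? Judged by how far the bond change has come at the transition state, 25% (under 40% early, over 60% late), the transition state is early; the per cent of the stretch says where it lies on the way, which is another measure. How high does the transition state stand above the reactant end? The calculation gives a 13.3 kcal/mol barrier in electronic energy above the minimum at the reactant end of the path at B3LYP-D3(BJ)/def2-SVP in the gas phase. Beside it stands a 10.6 kcal/mol barrier in electronic energy above the minimum at the reactant end of the path at ωB97M-V/def2-TZVP//B3LYP-D3(BJ)/def2-SVP in the gas phase. The path has a single stage. How far along the stretch does the new bond C2-C3 reach the midpoint of its change? C2-C3 reaches half of its change at 51% of the stretch of the path in which the bonds change. C2 and C3 are again the atoms to look at. At 72% of the stretch of the path in which the bonds change the electronic energy at B3LYP-D3(BJ)/def2-SVP in the gas phase is 5.5 kcal/mol below the minimum at the reactant end of the path, with C2-C3 at 1.97 Å (bond order 0.79). At 72% of that stretch the path is not yet at its end: the energy there lies 37.3 kcal/mol above the minimum at the product end of the path. The calculation assigns the step a reaction energy in electronic energy between the minima at the two ends of the path at B3LYP-D3(BJ)/def2-SVP in the gas phase that comes to -42.8 kcal/mol. With the geometries unchanged, a better level, ωB97M-V/def2-TZVP, gives this step a reaction energy of -51.9 kcal/mol.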